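What happens to this molecule in this step, and how far can I trust a barrier estimated for a further step of the same sort?

Good question, and the drawing comes first: `O[C:9](/N=N\C=[CH2:3])=[O:6]>>O[C:9]1([OH:6])N=NC=[CH:3]1`. C9 is the carbon of a carboxylic acid group: it bears a hydroxyl group and the doubly bonded O6, and its third bond runs to one nitrogen of a nitrogen-nitrogen double bond. On the other nitrogen sits a vinyl group, whose methylene end is C3, carrying H3 and one further hydrogen. The double bond between the nitrogens is drawn cis, which places the acid group and the vinyl group on the same side of it.

This step is classed by the bonds that change in it: a carbon-carbon bond forms, a hydrogen-oxygen bond forms, a carbon-hydrogen bond breaks and a carbon-oxygen double bond becomes a single bond; the other members are steps that start from one molecule, taken from two public data sets and computed anew, that share this pattern. Of a structure only the changing bonds, and which of them have an atom in common, decide on membership; 10 non-hydrogen atoms is the largest member's size.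

The reactant is one open chain. C9-C3 forms, joining the acid carbon to the methylene end. C3-H3 breaks and O6-H3 forms, which puts H3 on the oxygen that was doubly bonded. C9-O6 drops to a single bond. At the saddle point the reacting atoms C9, C3, O6 and H3 form a ring of four atoms. The product `O[C:9]1([OH:6])[CH:3]=CN=N1` holds a new ring of five atoms. In it C9 bears two hydroxyl groups and C3 bears one hydrogen.

B3LYP-D3(BJ)/def2-SVP for energies, geometries and harmonic frequencies alike, an ideal gas at 298.15 K and 1 atm; in this class one molecule passes through the saddle point, and barriers count from the minimum at the reactant end of the path. To the electronic barrier are added the changes in zero-point energy and thermal enthalpy and the entropy term, which is minus the temperature times the change in entropy. -0.7 kcal/mol: that is the correction of this step, whose barrier is 60.9 kcal/mol in electronic energy and 60.2 kcal/mol in free energy. 96 of this class's steps give a median correction of -2.3 kcal/mol; their middle four fifths span -3.3 kcal/mol to -1.1 kcal/mol; the step told here lies over that range. To estimate a further step of this class, take 2.3 kcal/mol off its electronic barrier and expect to be within 1.2 kcal/mol, as for at least four in five counted steps. The rule's answer for this step is 58.6 kcal/mol, the calculated barrier 60.2 kcal/mol; they part by 1.6 kcal/mol: outside the margin.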